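`CO[C@@:2]12[CH:10]=[CH:3][C@@H:4]([O:11][C:7]1=O)[C:6](OC)=[C:5]2C`

Check the drawing before believing anything about this step. C2 carries a methoxy group and is bonded to C7, the carbonyl carbon. C4 carries a hydrogen and is bonded to O11, the ring oxygen, and C7 and O11 form a bridge between C2 and C4. Next to C2 stands C5 with its methyl group, and next to C4 stands C6 with a second methoxy group. The six carbons C2, C10, C3, C4, C6 and C5 form a ring, with double bonds drawn between C10 and C3 and between C5 and C6.

The step as drawn is `CO[C@@:2]12[CH:10]=[CH:3][C@@H:4]([O:11][C:7]1=O)[C:6](OC)=[C:5]2C>>CO[c:2]1[cH:10][cH:3][cH:4][c:6](OC)[c:5]1C.O=[C:7]=[O:11]`. The step drawn here, read from left to right, is a retro-Diels-Alder loss of carbon dioxide from the bicyclic adduct of a 2-pyrone and an alkyne. Two bonds break, C2-C7 and C4-O11, and C7 and O11 leave as carbon dioxide.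

What could one foresee from the structures alone? The forecaster reasoned that both bonds would lengthen in one event with no intermediate. It argued that C2-C7 would break sooner because the methoxy oxygen on C2 and the C5-C6 double bond should ease its stretching. The forecaster judged C4-O11 to be the stronger bond, and it thought that O11 would stay on C4 until C2-C7 had largely given way. The forecaster argued that the product would be far more stable than the reactant, and it concluded that the transition state would be early. The forecaster reasoned that the methoxy group would lower the barrier, but it thought that loosening two bonds would still cost energy.

Now test all of that. What follows is electronic energy at B3LYP-D3(BJ)/def2-SVP in the gas phase wherever nothing else is named, with each barrier counted from the minimum at the reactant end of the path. The bond orders are of Wiberg's kind, in the IAO basis.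

How long are C2-C7 and C4-O11 at the foot of the climb? At 3% of the stretch of the path in which the bonds change the electronic energy at B3LYP-D3(BJ)/def2-SVP in the gas phase is 3.9 kcal/mol above the minimum at the reactant end of the path, with C2-C7 at 1.60 Å (bond order 0.83), C4-O11 at 1.57 Å (0.81).

Where does the transition state lie? The transition state comes at 31% of the stretch of the path in which the bonds change. The blind forecast that the transition state would be early holds: judged by how far the bond changes have come at the transition state, 36% on average (under 40% early, over 60% late), the transition state is early; the per cent of the stretch says where it lies on the way, which is another measure.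

Which of the two breaking bonds has come the further at that saddle point? C4-O11 is further along than C2-C7 at the transition state.

Does that settle the sequence along the whole path? The blind forecast that C2-C7 would change before C4-O11 along the path has the numbers leaning against it: they put C4-O11 ahead, though not by enough on every measure for a firm call. On the shape of the reaction, the forecast that the path would run in one stage holds: along the path the bonds change in one stage.

How high is the climb? The calculation gives a barrier of 17.2 kcal/mol in electronic energy above the minimum at the reactant end of the path at ωB97M-V/def2-TZVP//B3LYP-D3(BJ)/def2-SVP in the gas phase. The path's own figure is a barrier of 12.3 kcal/mol in electronic energy above the minimum at the reactant end of the path at B3LYP-D3(BJ)/def2-SVP in the gas phase. The blind forecast of 28.0 kcal/mol for the barrier in electronic energy above the minimum at the reactant end of the path at B3LYP-D3(BJ)/def2-SVP in the gas phase was 15.7 kcal/mol too high.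

What remains of C2-C7 and C4-O11 where the stretch closes? At 100% of the stretch of the path in which the bonds change the electronic energy at B3LYP-D3(BJ)/def2-SVP in the gas phase is 33.1 kcal/mol below the minimum at the reactant end of the path, with C2-C7 at 2.39 Å (bond order 0.07), C4-O11 at 2.37 Å (0.02). The point at 100% of that stretch is not the path's end: its energy stands 27.5 kcal/mol above the minimum at the product end of the path. The whole step has a reaction energy in electronic energy between the minima at the two ends of the path at B3LYP-D3(BJ)/def2-SVP in the gas phase that comes to -60.6 kcal/mol.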